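The bonds to be made and broken carry their atom labels in the reaction `[BH3-:9][NH3+:3].FC(F)(F)[C:5](C1CC1)=[O:2]>>[BH2:9][NH2:3].FC(F)(F)[C@H:5](C1CC1)[OH:2]`. One reactant is ammonia borane: B9 carries three hydrogens, among them H9, and N3 carries three, among them H3; the two atoms are joined, with a formal negative charge on boron and a formal positive charge on nitrogen. The other reactant is a ketone whose carbonyl carbon C5 is double-bonded to O2. C5 bears a trifluoromethyl group and a cyclopropyl group, a three-membered carbon ring attached through one of its atoms. Across the reaction, H3 passes from nitrogen to oxygen: H3-N3 breaks and H3-O2 forms. H9 passes from boron to carbon: B9-H9 breaks and H9-C5 forms. C5-O2 drops to a single bond. The alcohol that results has a new hydroxyl group at O2, and C5 now bears the former H9 and is drawn as a stereocentre of one configuration. The boron-nitrogen partner is left with two hydrogens on each of B9 and N3 and no formal charges.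

We have computed 41 reactions of this reaction's class ourselves and counted them into a card (the numbers of one class's reactions, counted together); as drawn, each of them is a transfer of two hydrogens from an amine borane to a carbonyl group; these reactions all pair ammonia borane with an aldehyde whose formyl group stands on a saturated carbon, or a ketone, or an amine borane with formaldehyde, an aldehyde whose formyl group stands on a saturated carbon, or a ketone; their size: 8 to 11 non-hydrogen atoms in all. The setting: electronic energy, ωB97M-V/def2-TZVP//B3LYP-D3(BJ)/def2-SVP, the gas phase; a barrier is measured from the separated molecules. With 3.4 kcal/mol as their median, eight of ten of the card's barriers fall between 1.3 kcal/mol and 7.8 kcal/mol. The card's test on itself: each member is left out in turn and given the median of the others; the mean absolute error is 2.3 kcal/mol, and 46% of the estimates lie within two kcal/mol. Estimated from the other members alone, this reaction's barrier is 3.6 kcal/mol. Computed for this reaction itself, the barrier is 1.8 kcal/mol. Of the card's barriers eight in ten fill a range, and this one lies inside it. At 1.8 kcal/mol too high, the estimate's miss is smaller than the card's mean error of 2.3 kcal/mol. At the saddle point, H3-O2: between 1.31 Å and 1.44 Å in eight of ten of the card's reactions, 1.38 Å by the card's estimate, 1.42 Å in the calculation; H9-C5: between 1.37 Å and 1.42 Å in eight of ten of the card's reactions, 1.40 Å by the card's estimate, 1.41 Å in the calculation; H3-N3: between 1.11 Å and 1.18 Å in eight of ten of the card's reactions, 1.14 Å by the card's estimate, 1.12 Å in the calculation; B9-H9: between 1.35 Å and 1.38 Å in eight of ten of the card's reactions, 1.36 Å by the card's estimate, 1.36 Å in the calculation.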